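`COC(=O)O[C:2]1=[CH:5][C@H:6](C)[S:4](=O)(=O)[CH2:8]1`

Notes for rereading this one cold; groups come first. S4 carries two doubly bonded oxygens and is bonded to C6 and to C8. C6 bears a methyl group and one hydrogen, and it is the drawn stereocentre. C8 is a methylene with two hydrogens. C5 bears one hydrogen and is double-bonded to C2. C2 carries the oxygen of a methyl carbonate group and is also bonded to C8. The reactant has one ring, with five members: four carbons and one sulfur.

With labels, the step is `COC(=O)O[C:2]1=[CH:5][C@H:6](C)[S:4](=O)(=O)[CH2:8]1>>COC(=O)O[C:2](/[CH:5]=[CH:6]\C)=[CH2:8].O=[S:4]=O`

Reading across the arrow, the sulfur leaves with its two oxygens as sulfur dioxide, and the ring is gone. C6-S4 breaks and C8-S4 breaks. Sulfur goes from four neighbours, two carbons and two oxygens, to just the two oxygens. What remains is an open chain of four carbons, C8, C2, C5 and C6, with the methyl group still on C6 and the carbonate oxygen still on C2. Nothing new is bonded here: every pair of atoms joined in the two products was already joined in the reactant. The changes inside the chain are changes of bond order. C6-C5 rises to a double bond. C2-C8 rises to a double bond. C5-C2 drops to a single bond. So the reactant's one carbon-carbon double bond is replaced by two, and the organic product is a diene with C8 as its methylene end and the carbonate on the inner carbon C2. No hydrogen moves: C8 keeps two, C5 keeps one and C6 keeps one. The carbonate group is drawn the same on both sides. C6 is no stereocentre in the product, and as drawn the methyl group and C2 stand cis across C6-C5. All five bond changes belong to the same step. How high is the saddle point of that step?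

Each number in a solvent rests on single points at the gas-phase geometries, in electronic energy at B3LYP-D3(BJ)/def2-SVP, and is set against the gas phase; the barrier is counted from the minimum at the reactant end of the path; up to 0.5 kcal/mol counts as about the same.

The calculation finds a barrier of 22.8 kcal/mol in the gas phase.

None of the four media moves the barrier by more than 0.5 kcal/mol: acetonitrile up 0.4 in the conductor-like model and up 0.2 in SMD, toluene up 0.3 and up 0.1: all four count as about the same as in the gas phase.

Charges are IAO charges.

The labelled atoms are, as drawn, the ring carbons C2, C5, C6 and C8 and the sulfur S4: C6-S4 and C8-S4 break, C6-C5 and C2-C8 rise to double bonds, and C5-C2 drops to a single bond.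

Signs aside, the labelled atoms bear 0.64 e less charge at the transition state than at the reactant end of the path.

In every 100 of the 7,221 steps computed alike whose labelled atoms bear over 0.10 e less charge, signs aside, at the transition state, acetonitrile in the conductor-like model lowers the barrier in 31, raises it in 32 and leaves it about the same in 37: this step belongs to the 37 with about the same barrier; in SMD acetonitrile leaves this step's barrier about the same. With the geometries unchanged, a better level, ωB97M-V/def2-TZVP, gives this step a gas-phase barrier of 37.4 kcal/mol.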